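Reading this as a synthetic chemist, I look at the substituents on the reacting carbons. In `[CH2:1]=[CH:7][C:6](=[CH2:9])C1CC1` the four carbons C9, C6, C7 and C1 form a chain with two double bonds. C6 carries a cyclopropyl ring, and the ends C9 and C1 are plain methylene groups. In `[CH2:3]=[C:4](F)C=O` the carbon C4 holds a fluorine and a formyl group, and its neighbour C3 is a plain methylene end. The step as drawn is `C1CC1[C:6]([CH:7]=[CH2:1])=[CH2:9].O=C[C:4](F)=[CH2:3]>>O=C[C@:4]1(F)[CH2:9][C:6](C2CC2)=[CH:7][CH2:1][CH2:3]1`.

As drawn, from left to right, this step is a Diels-Alder reaction.

Two bonds form, C1-C3 and C9-C4, closing a ring of six carbons. C7-C6 rises to a double bond, while C1-C7, C6-C9 and C3-C4 each drop to a single bond. The product keeps the cyclopropyl ring on C6 and has the fluorine and the formyl group on C4. In the calculation the transition state is exo, with formyl as the reference group, and s-cis at that carbonyl group.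

How high is the barrier of this step? From which starting point is it counted? How does the number respond when the method changes on the same structures?

For the energies, here the level is ωB97M-V/def2-TZVP//B3LYP-D3(BJ)/def2-SVP in the gas phase, energies are told in electronic energy and a barrier is measured from the separated molecules, save where something else is named. The calculation places the saddle point at a 17.0 kcal/mol barrier above the separated molecules, in electronic energy at ωB97M-V/def2-TZVP//B3LYP-D3(BJ)/def2-SVP in the gas phase.

The two partners also form a complex, and that minimum offers a second starting point. From there the saddle point stands at a 19.2 kcal/mol barrier above the complex of the two partners, in electronic energy at ωB97M-V/def2-TZVP//B3LYP-D3(BJ)/def2-SVP in the gas phase. The distance between the two zeros can be read at the level of the geometries. Counted from the complex of the two partners the barrier in electronic energy at B3LYP-D3(BJ)/def2-SVP in the gas phase is 4.3 kcal/mol higher than counted from the separated molecules. Keep basis-set superposition in mind: with a double-zeta basis, partners that sit close use each other's basis functions, so the complex and the saddle point both come out a few kcal/mol too low relative to the separated molecules.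

Now the method, with the structures held fixed. One set of structures, the saddle point and the minima on both sides as optimised at B3LYP-D3(BJ)/def2-SVP, gives a barrier in electronic energy above the separated molecules in the gas phase of 9.1 kcal/mol at B3LYP-D3(BJ)/def2-SVP, 8.5 kcal/mol at B3LYP-D3(BJ)/6-31G(d), 15.7 kcal/mol at M06-2X/def2-TZVP and 17.0 kcal/mol at ωB97M-V/def2-TZVP.

The first comparison changes the basis set under the same functional. In electronic energy in the gas phase, the change from B3LYP-D3(BJ)/def2-SVP to B3LYP-D3(BJ)/6-31G(d)//B3LYP-D3(BJ)/def2-SVP moves the barrier, counted from the separated molecules, by 0.6 kcal/mol: the two values count as about the same.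

The second comparison changes functional and basis set at once. In electronic energy in the gas phase, the change from B3LYP-D3(BJ)/def2-SVP to M06-2X/def2-TZVP//B3LYP-D3(BJ)/def2-SVP raises the barrier, counted from the separated molecules, by 6.6 kcal/mol.

Where does the step lead? The path shows a reaction energy of -40.3 kcal/mol between the minima at the two ends of the path, in electronic energy at B3LYP-D3(BJ)/def2-SVP in the gas phase. The step has a reaction energy of -44.2 kcal/mol between the minima at the two ends of the path, in electronic energy at ωB97M-V/def2-TZVP//B3LYP-D3(BJ)/def2-SVP in the gas phase.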